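Start with what sits on the reacting atoms in `COC(OC)[C@@H:4]([C:8](C)=[O:5])[SiH:1](C)C`. C4 carries four partners: a hydrogen, a dimethoxymethyl group, the carbonyl carbon C8 and Si1, and it is drawn as a stereocentre. Si1 carries one hydrogen and two methyl groups, and C8 carries a methyl group and the carbonyl oxygen O5. Now look at the other side, `COC(OC)/[CH:4]=[C:8](/C)[O:5][SiH:1](C)C`. The step drawn here, read from left to right, is a 1,3-shift of a silyl group from carbon to oxygen.

What are these two molecules? On the left you have a ketone with a silyl group on its alpha carbon, C4. On the right you have a silyl enol ether, in which Si1 is bonded to O5. Which bonds change? Si1-O5 forms and Si1-C4 breaks, as Si1 passes from C4 to O5. What happens between C4, C8 and O5? C4-C8 rises to a double bond, and C8-O5 drops to a single bond. What do you find at C4 on the right? It is an alkene carbon with one hydrogen and the dimethoxymethyl group, and its stereocentre is gone. O5 now has two partners, C8 and Si1.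

Both levels are run on one set of geometries, from B3LYP-D3(BJ)/def2-SVP; reaction energies are differences between the reactant and the product, each at its lowest located minimum; all energies are electronic energies in the gas phase. This step's reaction energy is -6.8 kcal/mol at B3LYP-D3(BJ)/def2-SVP and -7.9 kcal/mol at ωB97M-V/def2-TZVP: a shift of -1.1 kcal/mol. In this class, with 203 steps counted, the shift has a median of -1.8 kcal/mol, eight of ten from -2.6 kcal/mol to -0.4 kcal/mol; this step is among those counted and lies inside that span. For a further step of this class, the estimate of the reaction energy at ωB97M-V/def2-TZVP is the value at B3LYP-D3(BJ)/def2-SVP less 1.8 kcal/mol, give or take 1.4 kcal/mol (how far that span reaches from its median); the margin tells how well the one level can stand in for the other in this class, not how accurate either is. On this step: -6.8 kcal/mol less 1.8 kcal/mol gives -8.6 kcal/mol; the calculation at ωB97M-V/def2-TZVP has -7.9 kcal/mol, a gap of 0.7 kcal/mol, inside the margin.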